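`C[Si:2](C)(C)[N:6]1CCC[C:1]1=[O:5]`

Three methyl groups stand on the silicon atom Si2 in `C[Si:2](C)(C)[N:6]1CCC[C:1]1=[O:5]>>C[Si:2](C)(C)[O:5][C:1]1=[N:6]CCC1`, and the fourth bond of Si2 runs to the nitrogen N6, which also binds the carbonyl carbon C1 and a methylene carbon of the ring; C1, in turn, carries the oxygen O5 and a further ring methylene. As drawn, from left to right, this step is a 1,3-shift of a silyl group from nitrogen to oxygen. The reactant, `C[Si:2](C)(C)[N:6]1CCC[C:1]1=[O:5]`, is a lactam with a ring of five atoms, three of them methylene carbons. The product, `C[Si:2](C)(C)[O:5][C:1]1=[N:6]CCC1`, is a cyclic silyl imidate and an isomer of the reactant; neither side bears a formal charge. Si2-O5 is the new bond on the product side, and Si2-N6 is gone. N6-C1 rises to a double bond, and C1-O5 drops to a single bond. The new double bond lies inside the ring, whereas the carbonyl double bond of the reactant lay outside it. O5, a terminal oxygen on the left, is on the right the link between C1 and Si2. N6, with three single bonds on the left, has on the right two neighbours, C1 and its ring methylene, and it carries no substituent outside the ring. The energies are electronic, in the gas phase; by reaction energy is meant the difference between the reactant and the product, each at its lowest located minimum; both levels are run on one set of geometries, from B3LYP-D3(BJ)/def2-SVP. This step's reaction energy reads 7.2 kcal/mol at B3LYP-D3(BJ)/def2-SVP and 5.4 kcal/mol at B3LYP-D3(BJ)/def2-TZVP; that is a shift of -1.8 kcal/mol. In this class, with 198 steps counted, the shift has its median at -1.7 kcal/mol; -2.3 kcal/mol to -1.5 kcal/mol holds eight of ten; among those counted, this step lies inside that span. For a further step of this class, its reaction energy at B3LYP-D3(BJ)/def2-SVP less 1.7 kcal/mol stands for the one at B3LYP-D3(BJ)/def2-TZVP, usually to within 0.6 kcal/mol (how far that span reaches from its median); the margin tells how well the one level can stand in for the other in this class, not how accurate either is. Worked on this step, 7.2 kcal/mol less 1.7 kcal/mol makes 5.5 kcal/mol, where B3LYP-D3(BJ)/def2-TZVP gives 5.4 kcal/mol; the difference, 0.1 kcal/mol, is inside the margin.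

How often such an estimate holds was counted on some computed cases of the class; for further cases it may hold less often.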